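In `COC(=O)[C:3]1=[C:9](C(=O)C(F)(F)F)[C@@H:6]2O[C@H:2]1[CH:5]=[CH:8]2>>COC(=O)[C:3]#[C:9]C(=O)C(F)(F)F.o1[cH:6][cH:8][cH:5][cH:2]1`, two bonds have to break, C6-C9 and C2-C3. The reactant is a bicycle with an oxygen bridge: C2 and C6 are the bridgehead carbons, and the bridging oxygen stays bonded to both of them. C3 carries the methyl ester group, and C9 carries the trifluoromethyl ketone group. C3-C9 is drawn double on the left and triple on the right. C6-C8 and C5-C2 rise to double bonds and C8-C5 drops to a single bond in the ring of the furan, `c1ccoc1`. The other product is the alkyne `COC(=O)C#CC(=O)C(F)(F)F`. The step drawn here, read from left to right, is a retro-Diels-Alder loss of an alkyne from a 7-oxanorbornadiene to a furan.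

How high is the saddle point between these two ends? Does its height stay the same from one kind of energy to the next? And what do other levels of theory give on the same geometries? What follows is electronic energy at ωB97M-V/def2-TZVP on geometries from B3LYP-D3(BJ)/def2-SVP in the gas phase wherever nothing else is named, with each barrier counted from the reactant at its lowest located minimum. On that footing the calculation gives a 36.8 kcal/mol barrier in electronic energy above the reactant at its lowest located minimum at ωB97M-V/def2-TZVP//B3LYP-D3(BJ)/def2-SVP in the gas phase.

The next kind of energy brings in the vibrations of the molecule. With zero-point energy the saddle point stands at a 34.7 kcal/mol barrier in electronic energy with zero-point energy above the reactant at its lowest located minimum at ωB97M-V/def2-TZVP//B3LYP-D3(BJ)/def2-SVP in the gas phase. Enthalpy comes next, with a 35.0 kcal/mol barrier in enthalpy above the reactant at its lowest located minimum at ωB97M-V/def2-TZVP//B3LYP-D3(BJ)/def2-SVP in the gas phase. The harmonic free energy appears as a 34.6 kcal/mol barrier in free energy (harmonic, 1 atm) above the reactant at its lowest located minimum at ωB97M-V/def2-TZVP//B3LYP-D3(BJ)/def2-SVP in the gas phase. The treatment of the low modes then enters, and the step has a 34.5 kcal/mol barrier in free energy (low modes after Grimme, 1 atm) above the reactant at its lowest located minimum at ωB97M-V/def2-TZVP//B3LYP-D3(BJ)/def2-SVP in the gas phase. The standard state of a free energy for a dissolved species is the reference concentration at which each species is counted. Harmonic modes on that concentration scale give a 34.6 kcal/mol barrier in free energy (harmonic, 1 M) above the reactant at its lowest located minimum at ωB97M-V/def2-TZVP//B3LYP-D3(BJ)/def2-SVP in the gas phase. The low modes on the same scale give a 34.5 kcal/mol barrier in free energy (low modes after Grimme, 1 M) above the reactant at its lowest located minimum at ωB97M-V/def2-TZVP//B3LYP-D3(BJ)/def2-SVP in the gas phase. For the level that supplied the geometries, going from electronic energy to free energy (low modes after Grimme, 1 atm) at B3LYP-D3(BJ)/def2-SVP in the gas phase lowers the barrier, counted from the reactant at its lowest located minimum, by 2.3 kcal/mol.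

The level of theory is the remaining variable in these calculations. In the computed series, on the geometries optimised at B3LYP-D3(BJ)/def2-SVP, the saddle point's and those of the minima on both sides, the barrier in electronic energy above the reactant at its lowest located minimum in the gas phase comes to 28.3 kcal/mol at B3LYP-D3(BJ)/def2-SVP, 28.9 kcal/mol at B3LYP-D3(BJ)/6-31G(d), 26.4 kcal/mol at B3LYP-D3(BJ)/def2-TZVP, 34.7 kcal/mol at ωB97X-D/6-311+G(d,p) and 36.8 kcal/mol at ωB97M-V/def2-TZVP. Three of these levels can be held against the level of the geometries, one at a time. To begin with, set against B3LYP-D3(BJ)/def2-SVP, B3LYP-D3(BJ)/6-31G(d)//B3LYP-D3(BJ)/def2-SVP moves the barrier, counted from the reactant at its lowest located minimum, by 0.7 kcal/mol, which counts as about the same, both in electronic energy in the gas phase. Next, set against B3LYP-D3(BJ)/def2-SVP, B3LYP-D3(BJ)/def2-TZVP//B3LYP-D3(BJ)/def2-SVP lowers the barrier, counted from the reactant at its lowest located minimum, by 1.9 kcal/mol, both in electronic energy in the gas phase. Then, set against B3LYP-D3(BJ)/def2-SVP, ωB97X-D/6-311+G(d,p)//B3LYP-D3(BJ)/def2-SVP raises the barrier, counted from the reactant at its lowest located minimum, by 6.4 kcal/mol, both in electronic energy in the gas phase.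

The step ends in the alkyne and the furan. The path has a reaction energy in electronic energy between the minima at the two ends of the path at B3LYP-D3(BJ)/def2-SVP in the gas phase that comes to 12.2 kcal/mol. The calculation closes with a reaction energy in electronic energy between the minima at the two ends of the path at ωB97M-V/def2-TZVP//B3LYP-D3(BJ)/def2-SVP in the gas phase that comes to 17.3 kcal/mol.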